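`CC(C)/[CH:6]=[S+:4]/[O-:8].COC(=O)[CH:7]=[CH2:3]`

How do I follow this sulfine and this alkene into one ring, bond by bond?

Start with the ring of five atoms in which the bonds change: C6, S4, O8, C3 and C7. Write the reaction out and find those atoms on both sides: `CC(C)/[CH:6]=[S+:4]/[O-:8].COC(=O)[CH:7]=[CH2:3]>>COC(=O)[C@H:7]1[C@H:6](C(C)C)[S:4][O:8][CH2:3]1`. The step drawn here, read from left to right, is a 1,3-dipolar cycloaddition of a sulfine (a thiocarbonyl oxide) to an alkene.

Now read each partner in turn. In `CC(C)/[CH:6]=[S+:4]/[O-:8]`, C6 carries the isopropyl group and one hydrogen, and it is double-bonded to S4. S4 holds the formal positive charge, and O8, bonded to S4, holds the formal negative one. That gives three of the ring atoms in a row, with C6 and O8 as the outer two. In `COC(=O)[CH:7]=[CH2:3]`, C7 carries the ester group and one hydrogen, C3 is the methylene end, and a double bond joins the two. That pair supplies the remaining ring atoms.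

Compare the two sides of the arrow. Two bonds form: C6-C7 and O8-C3. C6-S4 drops to a single bond, and C7-C3 drops to a single bond. In the drawn product, `COC(=O)[C@@H:7]1[CH2:3][O:8][S:4][C@H:6]1C(C)C`, S4 and O8 stay joined, and the ring runs from C6 through S4, O8, C3 and C7 back to C6. The isopropyl group stands on C6 and the ester group on C7.

What the drawn structures leave open is the path between the two sides, and for that we turn to the calculation. What follows is electronic energy at B3LYP-D3(BJ)/def2-SVP in the gas phase wherever nothing else is named, with each barrier counted from the complex of the two partners. This step's numbers are for its exo transition state. By bond order is meant the Wiberg bond order in the IAO basis, by charge the IAO charge.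

In how many stages does the path run? The path runs in one stage. Where along it does the transition state lie? The transition state comes at 47% of the stretch of the path in which the bonds change. How far have the bond changes come there? Judged by how far the bond changes have come, the transition state is early. How high does it stand? The calculation finds a barrier in electronic energy above the complex of the two partners at B3LYP-D3(BJ)/def2-SVP in the gas phase that comes to 12.6 kcal/mol, with a barrier in electronic energy above the complex of the two partners at ωB97M-V/def2-TZVP//B3LYP-D3(BJ)/def2-SVP in the gas phase that comes to 20.7 kcal/mol right beside it.

Now walk on along the path and watch C6-C7 and O8-C3. 51% into the stretch of the path in which the bonds change, the electronic energy at B3LYP-D3(BJ)/def2-SVP in the gas phase stands at 12.4 kcal/mol above the complex of the two partners; C6-C7 is 2.30 Å long (bond order 0.36), O8-C3 is 1.93 Å long (0.48). Do those two bonds change together or one after the other? C6-C7 reaches half of its change at 60% of the stretch of the path in which the bonds change, and O8-C3 reaches half of its change at 52% of that stretch.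

Stay with C6-C7 and O8-C3 for the next point. 97% into the stretch of the path in which the bonds change, the electronic energy at B3LYP-D3(BJ)/def2-SVP in the gas phase stands at 19.9 kcal/mol below the complex of the two partners; C6-C7 is 1.77 Å long (bond order 0.87), O8-C3 is 1.46 Å long (0.94). Note that the point at 97% of that stretch is not the path's end: its energy stands 12.5 kcal/mol above the minimum at the product end of the path. The calculation gives a -32.4 kcal/mol reaction energy in electronic energy between the minima at the two ends of the path at B3LYP-D3(BJ)/def2-SVP in the gas phase. Oxidised sulfur needs a larger basis than def2-SVP. On the same geometries the more reliable ωB97M-V/def2-TZVP gives this step a reaction energy of -27.8 kcal/mol.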